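On the diazo side, the reacting atoms of `C[CH:2]=[N+:9]=[N-:8]` are C2, N9 and N8. C2 bears a methyl group and one hydrogen and is joined by a double bond to N9, the central nitrogen, which carries a positive formal charge. N8, the terminal nitrogen, carries a negative formal charge and bears no further group. On the alkene side, `COC(=O)[C:6]1=[CH:1]C(=O)C=CC1=O` is a ring of six carbon atoms that holds two ketone carbonyl groups opposite each other. Its reacting double bond is C1-C6. C6 bears a methyl ester group and is bonded to one ring carbonyl carbon, while C1 bears one hydrogen and is bonded to the other ring carbonyl carbon. Each alkene carbon therefore has a ring carbonyl group next to it, and C6 also carries the carbonyl group of the ester. The two remaining ring carbons bear one hydrogen each and are joined by a second carbon-carbon double bond, which lies outside the reacting atoms. The reaction as drawn is `C[CH:2]=[N+:9]=[N-:8].COC(=O)[C:6]1=[CH:1]C(=O)C=CC1=O>>COC(=O)[C@@:6]12C(=O)C=CC(=O)[C@@H:1]1[C@H:2](C)[N:9]=[N:8]2`. As drawn, from left to right, this step is a 1,3-dipolar cycloaddition of a diazo compound to an alkene.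

Two bonds form in this step. C2-C1 joins the diazo carbon to the alkene carbon that bears hydrogen, and N8-C6 joins the terminal nitrogen to the alkene carbon that bears the ester group. No bond breaks. C2-N9 drops to a single bond, and C1-C6 drops to a single bond. N9-N8 is drawn as a double bond on both sides of the arrow, and the product as drawn carries no formal charges. At the saddle point, the reacting atoms form a ring of five atoms. In the product, C1-C6 is shared by the original six-membered ring and a new ring running through C1, C2, N9, N8 and C6. C6 keeps its ester group, C1 keeps its hydrogen, and C2 keeps its methyl group and hydrogen. Each of these three carbons now has four different groups around it and is drawn with a defined configuration. The two ring carbonyl groups, the ester group and the second carbon-carbon double bond appear unchanged in the product.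

How far a bond has come means the share that it has made of its change in Wiberg bond order between the path's two ends; energies are electronic, at B3LYP-D3(BJ)/def2-SVP, in the gas phase, counted from the complex of the two partners. 6.9 kcal/mol up to the saddle point, -16.0 kcal/mol from end to end of the path. The saddle point has C2-C1 at 2.10 Å (bond order 0.43) and N8-C6 at 2.44 Å (bond order 0.20). The 657 steps of its class, computed alike, have a median of 34% for how far the two forming bonds have come at the saddle point, and eight of ten lie between 27% and 39%; here it is 31% on the mean: this step lies inside that span. Halved at the median of their reaction energies, -23.3 kcal/mol, these steps show a median of 32% at the saddle points of the more downhill half and of 37% in the other half: in this class the bonds have come less far at the saddle points of the more downhill steps; this step is of the less downhill half. Three classes computed alike, in the order of their median reaction energies, each with that median and with the median of how far the bonds have come at its saddle points: 166 steps of the kind a 1,3-dipolar cycloaddition of a nitrile ylide to an alkene: -61.9 kcal/mol, 23%; this step's own class, 657 steps: -23.3 kcal/mol, 34%; 333 steps of the kind a cheletropic loss of carbon monoxide from a cyclic ketone to a diene: +28.4 kcal/mol, 58%. A next step of this step's class has 7 points to allow for around the class's median: eight of ten or more of its steps keep within that; less far the more downhill that next step is. For steps much like this one the more reliable ωB97M-V/def2-TZVP puts the reaction energy about 11 kcal/mol lower than B3LYP-D3(BJ)/def2-SVP does, which would make it about -27 kcal/mol for this step. At ωB97M-V/def2-TZVP the median reaction energy for this step's class would be about -31 kcal/mol in place of -23.3 kcal/mol. At ωB97M-V/def2-TZVP the median reaction energy for the 1,3-dipolar cycloaddition of a nitrile ylide to an alkene would be about -70 kcal/mol in place of -61.9 kcal/mol.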